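`C[CH:4]=[N+:8]=[N-:1].CSC1=CC(=O)[CH:2]=[CH:9]C1=O`

Two new bonds have to be made, C4-C2 and N1-C9, and the reaction as drawn is `C[CH:4]=[N+:8]=[N-:1].CSC1=CC(=O)[CH:2]=[CH:9]C1=O>>CSC1=CC(=O)[C@@H:2]2[C@@H:4](C)[N:8]=[N:1][C@@H:9]2C1=O`. The step drawn here, read from left to right, is a 1,3-dipolar cycloaddition of a diazo compound to an alkene.

On the left, C4 is the carbon of the diazo compound that carries the methyl group and one hydrogen, N8 is the central nitrogen and N1 is the terminal one. N8 bears a formal plus charge and N1 a formal minus charge. In the six-membered ring of the other partner, C2 and C9 are the two carbons of the ring double bond with no substituent on it, and each of them is bonded to a carbonyl carbon. The methylthio group stands on the other ring double bond.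

On the right, C4 is bonded to C2 and N1 is bonded to C9, so C2, C4, N8, N1 and C9 make up a new five-membered ring fused to the six-membered one. The methyl group stays on C4, and both nitrogens stay in the molecule with no formal charge on either. To get there, C4-N8 drops to a single bond and C2-C9 drops to a single bond. N8-N1 is drawn double on both sides. C2, C4 and C9 are drawn as stereocentres in the new ring.

A chemist planning this step wants to know how the energy runs from the left side of the drawing to the right side. For the energies, unless something else is named, barriers are counted from the complex of the two partners and given in electronic energy, in the gas phase, at B3LYP-D3(BJ)/def2-SVP. For the bonds, the bond orders are of Wiberg's kind, in the IAO basis and the charges are IAO charges.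

The atoms to watch along the path are C4 with C2 and N1 with C9, and at 4% of the stretch of the path in which the bonds change, the electronic energy at B3LYP-D3(BJ)/def2-SVP in the gas phase is 3.6 kcal/mol above the complex of the two partners, with C4-C2 at 2.67 Å (bond order 0.07), N1-C9 at 2.71 Å (0.05).

Where does the transition state lie? The transition state lies at 41% of the stretch of the path in which the bonds change.

How high is that point? The calculation gives a barrier of 10.5 kcal/mol above the complex of the two partners, in electronic energy at B3LYP-D3(BJ)/def2-SVP in the gas phase. Next to that stands a barrier of 10.9 kcal/mol above the complex of the two partners, in electronic energy at ωB97M-V/def2-TZVP//B3LYP-D3(BJ)/def2-SVP in the gas phase.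

How far along in bond order are the two forming bonds at the transition state? At the transition state the two forming bonds stand, on average, at 33% of their change in bond order; under 40% counts as early and over 60% as late, so it is early; the per cent of the stretch measures something else, the place on the way. The path has a single stage.

On the product side of the barrier, C4-C2 and N1-C9 are again the bonds to look at, and at 100% of the stretch of the path in which the bonds change, the electronic energy at B3LYP-D3(BJ)/def2-SVP in the gas phase is 16.3 kcal/mol below the complex of the two partners, with C4-C2 at 1.57 Å (bond order 0.93), N1-C9 at 1.64 Å (0.86). Mind that the point at 100% of that stretch is not the path's end: its energy stands 2.7 kcal/mol above the minimum at the product end of the path. The step comes out with a reaction energy of -19.0 kcal/mol between the minima at the two ends of the path, in electronic energy at B3LYP-D3(BJ)/def2-SVP in the gas phase. This step's reaction energy is better taken from ωB97M-V/def2-TZVP, which on the same geometries gives -28.7 kcal/mol.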